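Look at the bridgehead carbons in `CCC[C@H]1C[C@:4]2(C)[N:6]=[N:5][C@H:8]1[N:3]=[N:1]2>>CCC[C@H]1C[C:4](C)=[N:6][N:5]=[CH:8]1.[N:3]#[N:1]`: C4 carries a methyl group and C8 a single hydrogen. The step drawn here, read from left to right, is a retro-Diels-Alder loss of dinitrogen from the bicyclic adduct of an azine and an alkene. Three bridges of two atoms each join C4 to C8 in the adduct: N5-N6 and N1-N3, each drawn as a nitrogen-nitrogen double bond, and a two-carbon bridge. That carbon bridge starts with a methylene group on C4 and ends at a ring carbon on C8, and this ring carbon bears a propyl group. Each bridgehead holds one nitrogen of each nitrogen bridge: C4 has N1 and N6, C8 has N3 and N5. C4-N1 and N3-C8 break, and N1 and N3 leave as dinitrogen, joined now by a triple bond. The remaining ring of `CCC[C@@H]1[CH:8]=[N:5][N:6]=[C:4](C)C1` has six members: C4-N6 rises to a double bond, C8-N5 rises to a double bond, and N5-N6 drops to a single bond. Each of the two carbons now bears a double bond to nitrogen beside its methyl group or its hydrogen. The geometries come from B3LYP-D3(BJ)/def2-SVP; the barriers, electronic energies in the gas phase, count from the reactant at its lowest located minimum. This step's barrier reads 9.8 kcal/mol at B3LYP/def2-SVP and 10.0 kcal/mol at B3LYP-D3(BJ)/def2-SVP, a move by +0.2 kcal/mol. The class's own record, 376 steps computed alike: a median move of +0.3 kcal/mol, eight of ten from +0.1 kcal/mol to +0.6 kcal/mol: this step lies inside that span. A small median move, +0.3 kcal/mol: the allowance is what to mind; the barrier at B3LYP-D3(BJ)/def2-SVP of a next step computed alike is estimated by its barrier at B3LYP/def2-SVP with the class's median added, give or take 0.3 kcal/mol: eight of ten or more of the counted steps lay inside. This step's own barriers, 9.8 kcal/mol at B3LYP/def2-SVP and 10.0 kcal/mol at B3LYP-D3(BJ)/def2-SVP, differ by 0.2 kcal/mol; once the median is added the distance is 0.1 kcal/mol (the sum: 10.1 kcal/mol): within the allowance. This step is one of the 376 steps counted.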